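`CCC[c:8]1[n:4][n:1][cH:9][n:11][n:6]1.CO[C:2]#[CH:10]`

The carbon C8 of the azine bears a propyl group and its carbon C9 a hydrogen, while the alkyne carries a methoxy group on C2 and a hydrogen on C10, all as drawn in `CCC[c:8]1[n:4][n:1][cH:9][n:11][n:6]1.CO[C:2]#[CH:10]>>CCC[C@:8]12[N:4]=[N:1][C@H:9]([N:11]=[N:6]1)[CH:10]=[C:2]2OC`. The step drawn here, read from left to right, is a Diels-Alder reaction of an azine with an alkyne. The azine `CCC[c:8]1[n:4][n:1][cH:9][n:11][n:6]1` is a six-membered ring of two carbons and four nitrogens: C8 stands between N4 and N6, C9 between N1 and N11, and the nitrogens are bonded in the pairs N4-N1 and N6-N11. The alkyne `[CH:10]#[C:2]OC` is terminal, with its methoxy group attached through oxygen to C2. Two bonds form, C8-C2 and C9-C10, joining the ends of the alkyne to the two ring carbons. In the same step C8-N4, C8-N6, N1-C9 and N11-C9 drop to single bonds, N4-N1 and N6-N11 rise to double bonds, and the C2-C10 triple bond becomes a double bond. New in the product `CCC[C@:8]12[N:6]=[N:11][C@H:9]([CH:10]=[C:2]1OC)[N:1]=[N:4]2` is a bicyclic skeleton with three two-atom bridges: its bridgeheads are C8, which now carries C2 beside its propyl group, and C9, which now carries C10 beside its hydrogen. Gas phase, electronic energies, barriers from the separated molecules; the geometries come from B3LYP-D3(BJ)/def2-SVP. The barrier of this step: 13.0 kcal/mol at B3LYP-D3(BJ)/def2-SVP; 16.3 kcal/mol at B3LYP-D3(BJ)/def2-TZVP; the move, +3.3 kcal/mol. That move has a median of +3.0 kcal/mol in its class (182 steps computed alike) and runs from +2.5 kcal/mol to +4.0 kcal/mol in eight of ten: this step lies inside that span. For a next step computed alike, put the B3LYP-D3(BJ)/def2-TZVP barrier at the B3LYP-D3(BJ)/def2-SVP barrier plus the class's median, allowance 1.0 kcal/mol: in eight of ten cases or more a counted step stayed within the allowance. The bare distance between this step's two barriers is 3.3 kcal/mol; the median puts the sum at 16.0 kcal/mol, a distance of 0.3 kcal/mol: within the allowance. This step is not among the 182 steps counted.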